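One line of structures is all there is to go on: `N[CH2:10][CH2:1][OH:8].CC(C)[C:5](=[O:7])[NH2:4]>>[O:8]=[CH2:1].CC(C)[C:5]([OH:7])([NH2:4])[CH2:10]N`. The forecaster thought this step should be very costly. Before weighing that thought, a sceptic asks what the drawing demands. Four bonds are at stake by name: C1-C10 breaks, O8-H8 breaks, C5-C10 forms and O7-H8 forms. H8 passes from one oxygen to the other, C1-O8 rises to a double bond, and C5-O7 drops to a single bond. One fragment leaves as `[CH2:1]=[O:8]`, and the rest ends up as `CC(C)[C:5]([NH2:4])([OH:7])[CH2:10]N`, where C5 carries the hydroxyl group, the amino group, the isopropyl group and the aminomethyl carbon C10. Partner A is `N[CH2:10][CH2:1][OH:8]`, which bears C1, H8, O8 and C10, and partner B is `CC(C)[C:5]([NH2:4])=[O:7]`, which bears N4, C5 and O7.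

What grounds were there for the thought about cost? The forecaster reasoned that an unactivated carbon-carbon single bond must break with little assistance. It argued that the migrating carbon with its amino group would be a poor leaving group. It expected the amide carbon to be a deactivated electrophile. The proton transfer to O7 should help only modestly, the forecaster judged. The product side was thought unfavourable too. The forecaster reasoned that the reaction should be markedly endothermic, and it concluded that the transition state should resemble the products and so be late. It pictured C1-C10 substantially stretched at that point. It expected O7-H8 to be nearly formed, only slightly longer than a normal hydroxyl bond. The forecaster guessed a figure for the barrier and for each of these two lengths.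

Each of those claims can be tested, and the height of the climb comes first. Energies are given in electronic energy at ωB97M-V/def2-TZVP//B3LYP-D3(BJ)/def2-SVP in the gas phase, unless something else is named, and a barrier is counted from the separated molecules. The geometry level offers one figure, a barrier of 69.7 kcal/mol in electronic energy above the separated molecules at B3LYP-D3(BJ)/def2-SVP in the gas phase. The figure to test comes next: the calculation arrives at a barrier of 80.5 kcal/mol in electronic energy above the separated molecules at ωB97M-V/def2-TZVP//B3LYP-D3(BJ)/def2-SVP in the gas phase. The blind forecast of 55.0 kcal/mol for the barrier in electronic energy above the separated molecules at ωB97M-V/def2-TZVP//B3LYP-D3(BJ)/def2-SVP in the gas phase came out 25.5 kcal/mol too low.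

What does the step cost from end to end, once everything has relaxed? The calculation puts down a reaction energy in electronic energy between the separate, relaxed molecules of the two sides at ωB97M-V/def2-TZVP//B3LYP-D3(BJ)/def2-SVP in the gas phase that comes to 21.8 kcal/mol.

Which partner pays at the top of the climb? The electronic distortion energy of partner A at B3LYP-D3(BJ)/def2-SVP in the gas phase, 134.6 kcal/mol, is larger than that of partner B, 23.9 kcal/mol. Set against these costs stands an electronic interaction energy of -88.7 kcal/mol between the two distorted partners at the transition state at B3LYP-D3(BJ)/def2-SVP in the gas phase. Is there any sign of electrons passing from one partner to the other? Charges are IAO charges and bond orders are Wiberg bond orders in the IAO basis, at B3LYP-D3(BJ)/def2-SVP. The charges on the two fragments answer that directly, with a net charge of -0.01 e on partner A at the transition state and a net charge of 0.01 e on partner B at the transition state. The frontier orbitals can be put beside them: the gap from the HOMO of partner B to the LUMO of partner A at B3LYP-D3(BJ)/def2-SVP, 7.6 eV, is larger than the gap from the HOMO of partner A to the LUMO of partner B at B3LYP-D3(BJ)/def2-SVP, 7.3 eV.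

How many stages must be reckoned with? The path has a single stage, and one structure can therefore be examined closely.

Start with the carbon-carbon bond that breaks. Its path runs from C1-C10 at 1.53 Å at the reactant end of the path to C1-C10 at 2.28 Å at the transition state. The forecast of 2.15 Å for C1-C10 came out 0.13 Å too short, which counts as a hit.

What of the hydrogen on its new oxygen? The optimised geometry sets O7-H8 at 0.98 Å at the product end of the path beside O7-H8 at 1.01 Å at the transition state. The forecast of 1.15 Å for O7-H8 came out 0.14 Å too long.

Two bonds remain to be measured. The hydrogen's old bond goes from O8-H8 at 0.98 Å at the reactant end of the path to O8-H8 at 1.54 Å at the transition state. The new carbon-carbon bond pairs C5-C10 at 1.56 Å at the product end of the path with C5-C10 at 2.30 Å at the transition state.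

Lengths alone cannot tell how far each bond has travelled, and bond orders are needed for that. The bond order of O8-H8 at the transition state, 0.17, is smaller than that of C1-C10, 0.33. The bond order of O7-H8 at the transition state, 0.69, is larger than that of C5-C10, 0.38. In what sequence do they move? Along the path O8-H8 and O7-H8 change together, and along the path O8-H8 changes before C5-C10.

What remains is the measure of progress, bond by bond. C1-C10 stands at 67% of its change in bond order at the transition state, and C5-C10 stands at 40% of its change in bond order. On the hydrogen's side, O8-H8 stands at 86% of its change in bond order, and O7-H8 stands at 84% of its change in bond order. The four forming and breaking bonds have made 69% of their change in bond order on average, with a synchronicity of 0.85 at the transition state. The blind forecast that the transition state would be late holds: this is a late transition state.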